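The groups around the reacting atoms can be read off `C[C@H:7]1[CH:2]=[C:5](C(F)F)[CH2:6][C:9](=O)[O:4]1>>C/[CH:7]=[CH:2]\[C:5](C(F)F)=[CH2:6].O=[C:9]=[O:4]`. The reactant is a six-membered ring of five carbon atoms and one oxygen atom. C7 carries a methyl group and is bonded to the ring oxygen O4. O4 in turn is bonded to C9, a carbonyl carbon, and C9 is bonded to the methylene carbon C6. C5, the neighbour of C6, carries the difluoromethyl group and is joined by a double bond to C2, and C2 is bonded to C7.

What happens to these bonds? Two bonds break, C6-C9 and C7-O4. C9 and O4 leave with the carbonyl oxygen as carbon dioxide, `O=C=O`. C2-C7 rises to a double bond, C6-C5 rises to a double bond, C9-O4 rises to a double bond, and C5-C2 drops to a single bond. What stays behind is `[CH2:6]=[C:5](/[CH:2]=[CH:7]\C)C(F)F`, with the methyl group on C7 and the difluoromethyl group on C5.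

As drawn, from left to right, this step is a retro-hetero-Diels-Alder loss of carbon dioxide from a 3,6-dihydro-2-pyranone to a diene.

On which structures do the energies rest? The saddle point and the minima on both sides were optimised at B3LYP-D3(BJ)/def2-SVP, in the gas phase, and every other level here is a single point on those geometries.

How high is the barrier on these structures, and what does each level give for it? Unless something else is named, barriers are counted from the reactant at its lowest located minimum and given in electronic energy, in the gas phase, at B3LYP-D3(BJ)/def2-SVP. The calculation gives a barrier that comes to 44.4 kcal/mol in electronic energy above the reactant at its lowest located minimum at B3LYP-D3(BJ)/def2-SVP in the gas phase. Leaving out the dispersion term, the same structures carry a barrier that comes to 45.5 kcal/mol in electronic energy above the reactant at its lowest located minimum at B3LYP/def2-SVP//B3LYP-D3(BJ)/def2-SVP in the gas phase. On those geometries, the remaining level comes out with a barrier that comes to 50.8 kcal/mol in electronic energy above the reactant at its lowest located minimum at M06-2X/6-311+G(d,p)//B3LYP-D3(BJ)/def2-SVP in the gas phase.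

What lies between the two ends of the step? The optimised structures yield a reaction energy that comes to 6.9 kcal/mol in electronic energy between the separate, relaxed molecules of the two sides at B3LYP-D3(BJ)/def2-SVP in the gas phase. Next comes a reaction energy that comes to 2.8 kcal/mol in electronic energy between the separate, relaxed molecules of the two sides at B3LYP/def2-SVP//B3LYP-D3(BJ)/def2-SVP in the gas phase. Then there is a reaction energy that comes to 7.2 kcal/mol in electronic energy between the separate, relaxed molecules of the two sides at M06-2X/6-311+G(d,p)//B3LYP-D3(BJ)/def2-SVP in the gas phase.

That leaves the shifts in the barrier. What does the dispersion term do to it? At B3LYP-D3(BJ)/def2-SVP, in electronic energy, the D3(BJ) dispersion term lowers the barrier, counted from the reactant at its lowest located minimum, by 1.1 kcal/mol.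

And the remaining level, set against the geometry's own? With B3LYP-D3(BJ)/def2-SVP as the reference, M06-2X/6-311+G(d,p)//B3LYP-D3(BJ)/def2-SVP gives a barrier, counted from the reactant at its lowest located minimum, that is 6.4 kcal/mol higher, in electronic energy in the gas phase.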